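How far along its path does the saddle point of this step lie, and does this step go with its class?

Let us start at the reactant end of the path, before any bond has started to change. The step as drawn is `Fc1ccc(-c2ccccc2[C:8]2=[CH:9][C:5](=[O:2])[C:10](=[O:1])[O:4]2)cc1>>Fc1ccc(-c2ccccc2[C:8]([CH:9]=[C:5]=[O:2])=[O:4])cc1.[C-:10]#[O+:1]`. As drawn, from left to right, this step is a loss of carbon monoxide from a furan-2,3-dione to an alpha-oxoketene.

Read the reactant atom by atom. It is a ring of five atoms. Walk round it from the ring oxygen: O4 is joined to C8, C8 is double-bonded to C9, C9 is joined to C5, C5 to C10, and C10 back to O4. C5 and C10 are neighbouring carbonyl carbons: C5 bears O2 and C10 bears O1.

Now ask what sits on these atoms. C9 carries one hydrogen. C5 and C10 carry no carbon group outside the ring. C8 is the one ring carbon with a substituent: it bears a phenyl ring, and an ortho position of that phenyl ring holds a para-fluorophenyl group. No bond of either benzene ring stands among those that change.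

Take the changes one at a time. Two bonds break, O4-C10 and C10-C5, and these are the two ring bonds that hold C10 in place. C10 departs with O1 as carbon monoxide, and C10-O1 rises to a triple bond. O4 stays on C8, and O4-C8 rises to a double bond: this is the new carbonyl group of the product, with the aryl group still on C8. C9-C8 drops to a single bond. C5-C9 rises to a double bond. C5 keeps O2 and ends as the central carbon of the ketene unit, with C9 on one side and O2 on the other. C9 keeps its hydrogen. The ring is now open, and the chain of the product runs from the aryl group through C8 and C9 to C5 and O2. Every change of order lies on a bond already present in the reactant.

Energies are electronic, at B3LYP-D3(BJ)/def2-SVP in the gas phase, counted from the minimum at the reactant end of the path; how far a bond has come means the share made of its change in Wiberg bond order between the path's two ends. The step has a barrier of 28.4 kcal/mol and a reaction energy of +18.2 kcal/mol. The saddle point in numbers: O4-C10 2.06 Å (bond order 0.26) and C10-C5 2.06 Å (bond order 0.37). At the saddle point the two breaking bonds have come 66% of their way on the mean; its class, 158 steps computed alike, has a median of 69%, with eight of ten from 65% to 74%: this step lies at the lower edge of that span, within a point of its end. These steps split at their median reaction energy, +18.8 kcal/mol: the less uphill half has its saddle points at a median of 67%, the other half at 72%: in this class the bonds have come less far at the saddle points of the less uphill steps; this step is of the less uphill half. Three classes computed alike, in the order of their median reaction energies, each with that median and with the median of how far the bonds have come at its saddle points: an epoxidation of an alkene by a peracid (the Prilezhaev reaction), 120 steps: -52.6 kcal/mol, 28%; a [2+2] cycloaddition of a ketene with an alkene to a cyclobutanone, 53 steps: -28.4 kcal/mol, 41%; this step's class, 158 steps: +18.8 kcal/mol, 69%. Of every 100 steps of this step's class 78 have the bond in O4-C10's place further along at the saddle point, 0 the one in C10-C5's place, and in 22 the two are level or no call can be made; in this step O4-C10 is the further along. On a next step of this step's class allow for 5 points to either side of the class's median: eight of ten or more of its steps lie within that; less far the less uphill that next step is.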